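What could the forecaster see, and what not? It had the two reactants, `[H]/[N:1]=[CH:4]/C(=O)O` and `C[CH2:7][CH2:8][OH:3]`, the two products, `[O:3]=[CH2:8]` and `C[CH2:7][CH:4](C(=O)O)[NH2:1]`, and the list of bonds that change. It had no geometry of the saddle point and no energy.

What do the drawn structures say? C7-C4 forms and H3-N1 forms. C8-C7 breaks and O3-H3 breaks. In the alcohol C8 carries O3 by a single bond, and in the product C8-O3 rises to a double bond. In the imine C4 and N1 share a double bond, and in the amino acid C4-N1 drops to a single bond. C4 also carries the carboxylic acid group on both sides. The reacting atoms N1, C4, C7, C8, O3 and H3 make up a ring of six atoms at the transition state.

How did the forecaster reason toward a barrier? The forecaster argued that the cost would lie in stretching a saturated carbon-carbon bond. It reasoned that the departing ethyl fragment would find no stabilisation. The forecaster thought the acid group on C4 should help the imine carbon to take up the migrating carbon, and it thought the nitrogen should take up the hydroxyl hydrogen reasonably well. It expected that neither help would reduce the price of the stretch, and it therefore expected a high barrier.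

How did it reason toward the look of the transition state? The forecaster judged that the bonds given up would be replaced by bonds of like total strength. With the two sides close in energy, it expected a saddle point in the middle between them. The breaking carbon-carbon bond should then be clearly stretched. The hydroxyl hydrogen was expected to be substantially transferred to nitrogen.

The saddle point and the energies are the RGD1 data set's: electronic energies at B3LYP-D3/TZVP in the gas phase, each side as the set optimised it, each molecule on its own. The set assigned the saddle point to this reaction with a trained classifier and reports no path followed from it at a DFT level. Bond orders (Wiberg, IAO basis) and IAO charges are ours, at B3LYP-D3(BJ)/def2-SVP on the set's geometries.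

How long is the breaking carbon-carbon bond? The optimised saddle point has C8-C7 measuring 2.18 Å at the transition state. The forecast of 2.10 Å for C8-C7 was 0.08 Å too short, which counts as a hit.

Where does the hydrogen stand between oxygen and nitrogen? The same structure shows O3-H3 measuring 1.45 Å and H3-N1 measuring 1.10 Å. For the bond to oxygen, the forecast of 1.20 Å for O3-H3 was 0.25 Å too short.

What of the new carbon-carbon bond? Its two carbons are found with C7-C4 measuring 2.59 Å, and the bond orders give a C7-C4 bond order of 0.24.

How far has each bond come? On the two bonds to hydrogen: O3-H3 has made 74% of its change in bond order, and H3-N1 has made 71% of its change in bond order. Among the carbon-carbon bonds, C8-C7 has made 55% of its change in bond order, and C7-C4 has made 26% of its change in bond order. The two bonds that only change their order show a C8-O3 bond order of 1.49 and a C4-N1 bond order of 1.52.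

What is the overall position? The four forming and breaking bonds have made 56% of their change in bond order on average. The blind forecast that the transition state would be central holds: the saddle point is central.

How do the two sides compare in energy? The calculation gives a -4.7 kcal/mol reaction energy. The way back has a 61.6 kcal/mol reverse barrier above the separate products.

How high is the climb forward? It comes out as a barrier of 56.9 kcal/mol above the separate reactants. Against that number, the blind forecast of 51.0 kcal/mol for the barrier was 5.9 kcal/mol too low. A second calculation, at the more reliable ωB97M-V/def2-TZVP//B3LYP-D3(BJ)/def2-SVP and with each molecule at its lowest located minimum, gives this step a forward barrier of 67.4 kcal/mol.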